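Consider first what the drawn structure offers. In `CO[C:3](=O)[C@@:6]1(C)[CH:7]=[CH:4][CH:8]=[C:9]1COC(C)=O` the ring has five members. Going round it, one meets C6, C7, C4, C8 and C9. C6 is the one saturated ring carbon, and it bears two groups: a methyl group and a methyl ester group, the latter attached through its carbonyl carbon C3. The two ring neighbours of C6 differ. C7 carries a hydrogen and is double-bonded to C4, while C9 carries an acetoxymethyl group and is double-bonded to C8. C4 and C8 each carry a hydrogen and are joined by a single bond.

Two shifts start from this arrangement. Both move the ester group, and in both C3-C6 breaks. They differ in the carbon that receives C3.

The shift onto the substituted carbon is `CO[C:3](=O)[C@@:6]1(C)[CH:7]=[CH:4][CH:8]=[C:9]1COC(C)=O>>CO[C:3](=O)[C@@:9]1(COC(C)=O)[C:6](C)=[CH:7][CH:4]=[CH:8]1`. Here C3-C9 forms. C6-C7 and C8-C4 rise to double bonds, and C9-C8 and C4-C7 drop to single bonds. C9 ends up bearing the ester group and the acetoxymethyl group at once.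

The shift away from the group is `CO[C:3](=O)[C@:6]1(C)[CH:7]=[CH:4][CH:8]=[C:9]1COC(C)=O>>CO[C:3](=O)[C@H:7]1[C:6](C)=[C:9](COC(C)=O)[CH:8]=[CH:4]1`. Its reactant is drawn as the mirror image of the one above, but either enantiomer can take either path. Here C3-C7 forms. C6-C9 and C4-C8 rise to double bonds, and C7-C4 and C8-C9 drop to single bonds. C7 keeps its hydrogen beside the ester group, and the new C6-C9 double bond carries the methyl and acetoxymethyl groups.

From the structures alone, one would expect the two shifts to part at the receiving carbon. The forecaster reasoned that the acetoxymethyl group would stand in the way of C3 at C9. At C7 nothing should obstruct the approach. The product of the shift onto C9 was expected to press two oxygen-bearing groups together on one quaternary carbon. The forecaster thought that this less favorable product should already be felt in the barrier. The forecaster expected that the shift away from the group would have the lower barrier, and it guessed a definite size for the gap.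

Two measures serve to follow each path to its saddle point, the distances of the changing bonds and the progress of their bond orders, and the bond orders are of Wiberg's kind, in the IAO basis, at B3LYP-D3(BJ)/def2-SVP. The saddle point of the branch to C9 has lengths of 1.93 Å for C3-C9 and 1.95 Å for C3-C6 at the transition state of the shift onto the substituted carbon path. There C3-C9 stands at 43% of its change in bond order, and C3-C6 stands at 58% of its change in bond order. The saddle point of the branch to C7 has lengths of 1.90 Å for C3-C7 and 1.89 Å for C3-C6 at the transition state of the shift away from the group path. There C3-C7 stands at 45% of its change in bond order, and C3-C6 stands at 54% of its change in bond order. The transition state is central in both paths.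

With the geometries in hand, the energies can enter: the level is ωB97M-V/def2-TZVP//B3LYP-D3(BJ)/def2-SVP in the gas phase and the energies are given in electronic energy, unless something else is named; a barrier is counted from the reactant at its lowest located minimum. As to the order of the two barriers, the blind forecast that the shift away from the group path would have the lower barrier holds: the barrier in electronic energy above the reactant at its lowest located minimum at ωB97M-V/def2-TZVP//B3LYP-D3(BJ)/def2-SVP in the gas phase on the shift away from the group path, 29.1 kcal/mol, is lower than that on the shift onto the substituted carbon path, 33.9 kcal/mol. The blind forecast of 3.0 kcal/mol for the gap by which the shift away from the group path would lie below the other, both barriers taken in electronic energy above the reactant at its lowest located minimum at ωB97M-V/def2-TZVP//B3LYP-D3(BJ)/def2-SVP in the gas phase, came out 1.8 kcal/mol too small, which counts as a hit. Set side by side in the calculation, the barrier in electronic energy above the reactant at its lowest located minimum at ωB97M-V/def2-TZVP//B3LYP-D3(BJ)/def2-SVP in the gas phase of the shift onto the substituted carbon path lies 4.8 kcal/mol above that of the shift away from the group path. The shift away from the group path is favoured over the shift onto the substituted carbon path, of the paths computed. The method that supplied the geometries has energies of its own, and the barrier in electronic energy above the reactant at its lowest located minimum at B3LYP-D3(BJ)/def2-SVP in the gas phase on the shift away from the group path, 27.4 kcal/mol, is lower than that on the shift onto the substituted carbon path, 32.0 kcal/mol. Across each reaction as a whole, the reaction energy in electronic energy between the separate, relaxed molecules of the two sides at ωB97M-V/def2-TZVP//B3LYP-D3(BJ)/def2-SVP in the gas phase on the shift away from the group path, -0.9 kcal/mol, and that on the shift onto the substituted carbon path, -0.2 kcal/mol, are about the same.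

Now set the two saddle points beside each other and look at the bond that both paths break: the share of its change in bond order that C3-C6 has made at the transition state of the shift away from the group path, 54%, and that at the transition state of the shift onto the substituted carbon path, 58%, are about the same. In terms of length, C3-C6 at the transition state of the shift away from the group path, 1.89 Å, is shorter than that bond at the transition state of the shift onto the substituted carbon path, 1.95 Å. Does the C3-C6 distance at the transition state go along with the barrier in this pair?

In this pair the lower barrier in electronic energy above the reactant at its lowest located minimum at ωB97M-V/def2-TZVP//B3LYP-D3(BJ)/def2-SVP in the gas phase goes with the shorter C3-C6 distance at the transition state.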